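In `C1CC1[NH2+:6][BH3-:8].C/[CH:3]=[N:5]/C>>C1CC1[NH:6][BH2:8].C[CH2:3][NH:5]C`, a cyclopropyl ring sits on N6, which also bears H6 and one other hydrogen and carries a formal positive charge. Next to it stands B8, with H8, two other hydrogens and a formal negative charge. On the imine side, a methyl group and one hydrogen sit on C3, a methyl group sits on N5, and C3-N5 is drawn as a double bond. The step drawn here, read from left to right, is a transfer of two hydrogens from an amine borane to an imine. Two bonds break, H6-N6 and B8-H8, and two form, H6-N5 and H8-C3. C3-N5 drops to a single bond. New in the products are the formally neutral N6 and B8 of `[BH2:8][NH:6]C1CC1` and, in `C[CH2:3][NH:5]C`, an amine nitrogen N5 that now bears H6 and a saturated carbon C3 that now bears H8. B3LYP-D3(BJ)/def2-SVP for energies, geometries and harmonic frequencies alike, ideal gases at 298.15 K and 1 atm each; in this class two molecules meet at the saddle point, and barriers count from the separated molecules. Zero-point energy, thermal enthalpy and entropy all change on the way up; the first two changes, and minus the temperature times the third, make the electronic barrier a free energy of activation. This step has an electronic barrier of 7.4 kcal/mol; in free energy it stands at 17.2 kcal/mol: a correction of +9.8 kcal/mol. By itself the entropy term is +12.4 kcal/mol: two molecules that moved freely are one unit at the saddle point, and that motion is now vibration. Among 84 steps of this class the correction runs from +9.1 kcal/mol to +11.7 kcal/mol in four cases of five, with +10.3 kcal/mol as its median; the step told here lies inside that range. For a further step of the class: its electronic barrier plus 10.3 kcal/mol, margin 1.4 kcal/mol: enough in at least four of five counted steps. For this step the sum is 17.7 kcal/mol, the computed barrier 17.2 kcal/mol: a gap of 0.5 kcal/mol, inside the margin. On the same geometries the more reliable ωB97M-V/def2-TZVP gives this step an electronic barrier of 14.9 kcal/mol.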